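Start with the drawing: `C=C/[CH:5]=[N+:4](/C)[O-:3].CO[C:9]#[CH:6]>>C=C[C@@H:5]1[N:4](C)[O:3][CH:6]=[C:9]1OC`. On the left, C5 carries a vinyl group and one hydrogen, and it is double-bonded to N4. N4 carries a methyl group and O3, with the formal plus charge on N4 and the formal minus charge on O3. On the alkyne, the two ends are different: C9 carries a methoxy group through its oxygen, and C6 carries a hydrogen.

As drawn, from left to right, this step is a 1,3-dipolar cycloaddition of a nitrone to an alkyne.

Two bonds must form, C5-C9 and O3-C6. C5-N4 drops to a single bond. In the drawn product, C9-C6 is a double bond, the methoxy group is still on C9, and the vinyl group is still on C5. The new ring holds C5, N4, O3, C6 and C9, five atoms in all.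

As someone who plans reactions from papers, I want to ask two plain things. How high is the barrier on the way to those two new bonds? And how much does that number differ when the same structures are taken to other levels? The saddle point and the minima on both sides were optimised at B3LYP-D3(BJ)/def2-SVP, and each other level here is a single point on those geometries. Here the level is B3LYP-D3(BJ)/def2-SVP in the gas phase, energies are told in electronic energy and a barrier is measured from the separated molecules, save where something else is named.

The shifts come first. The opening check stays on the basis set of the geometry: going from B3LYP-D3(BJ)/def2-SVP to B3LYP/def2-SVP//B3LYP-D3(BJ)/def2-SVP, in electronic energy in the gas phase, raises the barrier, counted from the separated molecules, by 6.8 kcal/mol. On a different basis set, going from B3LYP-D3(BJ)/def2-SVP to M06-2X/def2-TZVP//B3LYP-D3(BJ)/def2-SVP, in electronic energy in the gas phase, raises the barrier, counted from the separated molecules, by 5.6 kcal/mol. On that same different basis set, going from B3LYP-D3(BJ)/def2-SVP to PBE0-D3(BJ)/def2-TZVP//B3LYP-D3(BJ)/def2-SVP, in electronic energy in the gas phase, raises the barrier, counted from the separated molecules, by 2.7 kcal/mol.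

Now for the barriers themselves, the figures a reader meets in a paper. One set of structures, the saddle point and the minima on both sides as optimised at B3LYP-D3(BJ)/def2-SVP, gives a barrier in electronic energy above the separated molecules in the gas phase of 11.6 kcal/mol at B3LYP-D3(BJ)/def2-SVP, 18.4 kcal/mol at B3LYP/def2-SVP, 17.2 kcal/mol at M06-2X/def2-TZVP and 14.3 kcal/mol at PBE0-D3(BJ)/def2-TZVP.

What about the energy of the whole step, from the two starting molecules to the ring? For the geometry's own level, the calculation has a reaction energy of -46.1 kcal/mol at B3LYP-D3(BJ)/def2-SVP in the gas phase, in electronic energy, between the separate, relaxed molecules of the two sides. Next in the same order of levels stands a reaction energy of -39.6 kcal/mol at B3LYP/def2-SVP//B3LYP-D3(BJ)/def2-SVP in the gas phase, in electronic energy, between the separate, relaxed molecules of the two sides. The third entry is a reaction energy of -45.9 kcal/mol at M06-2X/def2-TZVP//B3LYP-D3(BJ)/def2-SVP in the gas phase, in electronic energy, between the separate, relaxed molecules of the two sides. The fourth entry is a reaction energy of -47.9 kcal/mol at PBE0-D3(BJ)/def2-TZVP//B3LYP-D3(BJ)/def2-SVP in the gas phase, in electronic energy, between the separate, relaxed molecules of the two sides.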